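A forecaster looking at this step had the structures, the list of changing bonds, the level and the medium before it, and it had no energy, distance or charge from the calculation. The step as drawn is `CC(C)(C)O[CH2:3][C:9](=[O:2])[N-:7][Cl:8]>>CC(C)(C)O[CH2:3][N:7]=[C:9]=[O:2].[Cl-:8]`. As drawn, from left to right, this step is a Hofmann rearrangement of an N-haloamide anion to an isocyanate and a halide ion.

The anion carries its formal negative charge on N7, which also bears Cl8 and is joined to the carbonyl carbon C9. C9 carries O2 and is bonded to C3, a methylene carbon whose other neighbour is the ether oxygen of the tert-butoxy group. In the product C3 is bonded to N7, so C3-N7 forms, while C3-C9 and N7-Cl8 break and chloride goes free. C9-N7 rises to a double bond.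

The forecaster pictured chloride leaving N7 while C3 slides from C9 to N7 in one motion. It reasoned that C3 would pass through a bridging position with partial bonds to both C9 and N7. The forecaster argued that a lone pair on the ether oxygen could feed electron density into C3 as that carbon became electron-poor. It judged that this donation should make the group a better migrator than a plain alkyl group. The forecaster reasoned that chloride should be a good leaving group and that the surrounding continuum should stabilise its developing charge. It concluded that a plain alkyl migration should serve as the reference and that these effects should bring the barrier below it. For the geometry, the forecaster reasoned that N7 would need electron deficiency before it could accept C3. It expected N7-Cl8 to be strongly stretched at the transition state. It expected C3-N7 to be still long, a partial bridging bond. The forecaster concluded that the transition state would sit midway between reactant and product.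

The calculation takes up these questions one at a time. The level is ωB97M-V/def2-TZVP//B3LYP-D3(BJ)/ma-def2-SVP (with p functions on hydrogen) in a conductor-like polarizable continuum model of water and the energies are given in electronic energy, unless something else is named; a barrier is counted from the minimum at the reactant end of the path; the geometries were optimised in that medium too. How high does the path climb? The calculation gives a barrier of 20.0 kcal/mol in electronic energy above the minimum at the reactant end of the path at ωB97M-V/def2-TZVP//B3LYP-D3(BJ)/ma-def2-SVP (with p functions on hydrogen) in a conductor-like polarizable continuum model of water. The blind forecast of 20.0 kcal/mol for the barrier in electronic energy above the minimum at the reactant end of the path at ωB97M-V/def2-TZVP//B3LYP-D3(BJ)/ma-def2-SVP (with p functions on hydrogen) in a conductor-like polarizable continuum model of water is exactly the calculated value and counts as a hit. The complete step comes to a -40.7 kcal/mol reaction energy in electronic energy between the minima at the two ends of the path at ωB97M-V/def2-TZVP//B3LYP-D3(BJ)/ma-def2-SVP (with p functions on hydrogen) in a conductor-like polarizable continuum model of water. The saddle point itself has a single imaginary frequency of 431i cm-1.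

Its geometry comes next, beginning with the bond to the leaving atom. The optimised structures have N7-Cl8 at 1.82 Å at the reactant end of the path and N7-Cl8 at 2.38 Å at the transition state. The forecast of 2.35 Å for N7-Cl8 is 0.03 Å shorter than the calculated value and counts as a hit. The bond being made has the computed distances C3-N7 at 1.45 Å at the product end of the path and C3-N7 at 2.20 Å at the transition state. The forecast of 2.05 Å for C3-N7 is 0.15 Å shorter than the calculated value and counts as a hit. The bond that C3 leaves has C3-C9 at 1.55 Å at the reactant end of the path and C3-C9 at 1.74 Å at the transition state.

Distances alone leave open how much bonding remains at the saddle point. By bond order is meant the Wiberg bond order in the IAO basis, by charge the IAO charge, at B3LYP-D3(BJ)/ma-def2-SVP (with p functions on hydrogen). The structure carries C3-N7 with a bond order of 0.18 at the transition state, C3-C9 with a bond order of 0.59 and N7-Cl8 with a bond order of 0.35. The bond order of C3-C9 at the transition state, 0.59, is larger than that of N7-Cl8, 0.35. In the carbonyl unit stand C9-N7 with a bond order of 1.76 at the transition state and C9-O2 with a bond order of 1.56. For Cl8 the charges are a charge of -0.15 e on Cl8 at the reactant end of the path and a charge of -0.68 e on Cl8 at the transition state. For N7 they are a charge of -0.54 e on N7 at the reactant end of the path and a charge of -0.36 e on N7 at the transition state.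

How far has each bond come, then? C3-N7 has made 17% of its change in bond order, C3-C9 has made 36% of its change in bond order, and N7-Cl8 has made 61% of its change in bond order. At the transition state, C3-N7 is less advanced than N7-Cl8, and N7-Cl8 is further along than C3-C9 at the transition state. Along the path N7-Cl8 changes before C3-N7. The path runs in one stage. On average the three forming and breaking bonds stand at 38% of their change in bond order at the transition state. The blind forecast that the transition state would be central does not hold: this is an early transition state.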